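What sits on the reacting atoms, and what has to be known before anything else can be said? Take the step as drawn: `C[C@H:8]1[CH:2]=[C:7](OC(F)(F)F)[CH2:9][C:6](=O)[O:3]1>>C/[CH:8]=[CH:2]\[C:7](OC(F)(F)F)=[CH2:9].O=[C:6]=[O:3]`. C8 carries a methyl group and one hydrogen, and it is bonded to the ring oxygen O3. C7 carries the trifluoromethoxy group and is doubly bonded to C2. C6 is the carbon of the ester group, and C9 is the methylene that joins it to C7. The ring has six atoms. Two bonds must break, C9-C6 and C8-O3. C2-C8 rises to a double bond, C9-C7 rises to a double bond, C6-O3 rises to a double bond, and C7-C2 drops to a single bond. As drawn, from left to right, this step is a retro-hetero-Diels-Alder loss of carbon dioxide from a 3,6-dihydro-2-pyranone to a diene.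

From these structures the forecaster expected one cyclic transition state and no intermediate. It reasoned that six electrons would shift in a single motion. The forecaster thought that the methyl and trifluoromethoxy groups would only adjust the barrier of such a ring opening. The forecaster expected the diene and carbon dioxide to lie somewhat above the cyclic reactant in electronic energy.

How high is the barrier, and how is it counted? The terms need fixing: energies are given in electronic energy at ωB97M-V/def2-TZVP//B3LYP-D3(BJ)/def2-SVP in the gas phase, unless something else is named, and a barrier is counted from the reactant at its lowest located minimum. For this step the calculation arrives at a 46.3 kcal/mol barrier in electronic energy above the reactant at its lowest located minimum at ωB97M-V/def2-TZVP//B3LYP-D3(BJ)/def2-SVP in the gas phase. The blind forecast of 39.0 kcal/mol for the barrier in electronic energy above the reactant at its lowest located minimum at ωB97M-V/def2-TZVP//B3LYP-D3(BJ)/def2-SVP in the gas phase lies 7.3 kcal/mol under the calculated value.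

Does the height depend on which energy is meant? The first correction brings a 43.9 kcal/mol barrier in electronic energy with zero-point energy above the reactant at its lowest located minimum at ωB97M-V/def2-TZVP//B3LYP-D3(BJ)/def2-SVP in the gas phase. Next in line stands a 44.1 kcal/mol barrier in enthalpy above the reactant at its lowest located minimum at ωB97M-V/def2-TZVP//B3LYP-D3(BJ)/def2-SVP in the gas phase. The free energy of activation is the difference in free energy between the saddle point and the reactant, the quantity that enters a rate expression. Here the step has a 44.5 kcal/mol barrier in free energy (harmonic, 1 atm) above the reactant at its lowest located minimum at ωB97M-V/def2-TZVP//B3LYP-D3(BJ)/def2-SVP in the gas phase. Does the handling of the soft vibrations matter? The answer comes as a 44.0 kcal/mol barrier in free energy (low modes after Grimme, 1 atm) above the reactant at its lowest located minimum at ωB97M-V/def2-TZVP//B3LYP-D3(BJ)/def2-SVP in the gas phase. And does the standard state change anything? For that question the step has a 44.5 kcal/mol barrier in free energy (harmonic, 1 M) above the reactant at its lowest located minimum at ωB97M-V/def2-TZVP//B3LYP-D3(BJ)/def2-SVP in the gas phase and a 44.0 kcal/mol barrier in free energy (low modes after Grimme, 1 M) above the reactant at its lowest located minimum at ωB97M-V/def2-TZVP//B3LYP-D3(BJ)/def2-SVP in the gas phase.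

A sceptic still has to ask what happens when the same geometries are treated by other methods. The barrier in electronic energy above the reactant at its lowest located minimum in the gas phase, always with the saddle point and the minima on both sides as optimised at B3LYP-D3(BJ)/def2-SVP, comes to 40.3 kcal/mol at B3LYP-D3(BJ)/def2-SVP, 39.5 kcal/mol at B3LYP-D3(BJ)/6-31G(d), 49.3 kcal/mol at M06-2X/6-31G(d), 47.6 kcal/mol at ωB97X-D/def2-SVP and 46.3 kcal/mol at ωB97M-V/def2-TZVP. How far does each of these stand from the method that made the geometries? In electronic energy in the gas phase, the change from B3LYP-D3(BJ)/def2-SVP to B3LYP-D3(BJ)/6-31G(d)//B3LYP-D3(BJ)/def2-SVP moves the barrier, counted from the reactant at its lowest located minimum, by 0.8 kcal/mol, which counts as about the same. In electronic energy in the gas phase, the change from B3LYP-D3(BJ)/def2-SVP to M06-2X/6-31G(d)//B3LYP-D3(BJ)/def2-SVP raises the barrier, counted from the reactant at its lowest located minimum, by 9.0 kcal/mol. In electronic energy in the gas phase, the change from B3LYP-D3(BJ)/def2-SVP to ωB97X-D/def2-SVP//B3LYP-D3(BJ)/def2-SVP raises the barrier, counted from the reactant at its lowest located minimum, by 7.3 kcal/mol.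

One question remains: where does the step lead? The path closes on a 0.6 kcal/mol reaction energy in electronic energy between the minima at the two ends of the path at ωB97M-V/def2-TZVP//B3LYP-D3(BJ)/def2-SVP in the gas phase. Beside it stands a -0.3 kcal/mol reaction energy in electronic energy between the minima at the two ends of the path at B3LYP-D3(BJ)/def2-SVP in the gas phase. Then comes a 4.1 kcal/mol reaction energy in electronic energy between the separate, relaxed molecules of the two sides at ωB97M-V/def2-TZVP//B3LYP-D3(BJ)/def2-SVP in the gas phase. The blind forecast of 8.0 kcal/mol for the reaction energy in electronic energy between the separate, relaxed molecules of the two sides at ωB97M-V/def2-TZVP//B3LYP-D3(BJ)/def2-SVP in the gas phase lies 3.9 kcal/mol over the calculated value.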